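In `Cc1cccc([C:5]#[N+:9][S-:3])c1.CS[C:4]#[CH:7]>>CS[c:4]1[s:3][n:9][c:5](-c2cccc(C)c2)[cH:7]1`, C5 carries a benzene ring with a methyl group meta to the point of attachment, C4 carries a methylthio group, C7 carries a hydrogen, and S3 is a terminal atom bonded to N9 alone. The step drawn here, read from left to right, is a 1,3-dipolar cycloaddition of a nitrile sulfide to an alkyne.

On the left, `Cc1cccc([C:5]#[N+:9][S-:3])c1` is the nitrile sulfide, a chain of C5, N9 and S3, with C5 triple-bonded to N9, a formal plus charge on N9 and a formal minus charge on S3. Its partner `[CH:7]#[C:4]SC` is a terminal alkyne with C4 triple-bonded to C7. On the right, `CS[c:4]1[cH:7][c:5](-c2cccc(C)c2)[n:9][s:3]1` is an isothiazole, a five-membered ring in which sulfur and nitrogen are bonded to each other. Two new bonds stand in that ring: C5-C7 forms between the aryl-bearing carbon and the hydrogen-bearing alkyne carbon, and S3-C4 forms between the terminal sulfur and the carbon with the methylthio group. No drawn connection is lost: C5-N9 and C7-C4, triple on the left, are ring bonds on the right. The formal charges on N9 and S3 are absent from the product as drawn. C7, with its hydrogen, stands between the aryl-bearing C5 and the methylthio-bearing C4.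

Electronic energies in the gas phase are used throughout; reaction energies are differences between the separate, relaxed molecules of the two sides; both levels are run on one set of geometries, from B3LYP-D3(BJ)/def2-SVP. This step's reaction energy is -72.5 kcal/mol at B3LYP/def2-SVP and -81.0 kcal/mol at B3LYP-D3(BJ)/def2-SVP: the reaction energy shifts by -8.5 kcal/mol. Over 396 counted steps of this class, the median shift is -8.8 kcal/mol, with eight of ten between -10.6 kcal/mol and -7.0 kcal/mol; this step, one of those counted, lies inside that span. With a further step of this class in hand, the reaction energy at B3LYP-D3(BJ)/def2-SVP is estimated as the one at B3LYP/def2-SVP less 8.8 kcal/mol, with a margin of 1.8 kcal/mol, that span's farthest reach from its median; that margin is on the change of level alone. On this step: -72.5 kcal/mol less 8.8 kcal/mol gives -81.3 kcal/mol; the calculation at B3LYP-D3(BJ)/def2-SVP has -81.0 kcal/mol, 0.3 kcal/mol away, inside the margin.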